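Start with the bonds: in `c1ccc([C:7]#[N+:6][CH2-:5])cc1.COC[C:4]#[N:3]>>COC[C:4]1=[N:3][CH2:5][N:6]=[C:7]1c1ccccc1` you have to make C7-C4 and C5-N3. Nothing has to break outright, and C4-N3 and C7-N6 are each drawn triple on the left and double on the right. As drawn, from left to right, this step is a 1,3-dipolar cycloaddition of a nitrile ylide to a nitrile. Partner A is `[CH2-:5][N+:6]#[C:7]c1ccccc1`, which bears C5, N6 and C7, and partner B is `COC[C:4]#[N:3]`, which bears N3 and C4.

What sits on the reacting atoms? C7 carries the phenyl ring, C4 carries the methoxymethyl group, and C5 is a methylene end with the formal negative charge, bound to N6 with the formal positive one. The product has a ring of five atoms. That leaves you three questions. How far along are the new bonds at the saddle point? Which partner gives electrons to which? And how high is the climb?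

Take the geometry. The saddle point shows C7-C4 at 2.27 Å and C5-N3 at 2.33 Å at the transition state. Compare that with the finished ring, where the path ends with C7-C4 measuring 1.51 Å at the product end of the path and C5-N3 measuring 1.45 Å. How far is that in terms of bonding? Charges are IAO charges and bond orders are Wiberg bond orders in the IAO basis, at B3LYP-D3(BJ)/def2-SVP. On that measure, the two forming bonds have made 24% of their change in bond order on average at the transition state, and this is an early transition state. Do the two new bonds move as a pair? Along the path C7-C4 and C5-N3 change together, and the path has a single stage. And what about C4-N3 and C5-N6 at that point? The optimised structure has C4-N3 with a bond order of 2.59 at the transition state and C5-N6 with a bond order of 1.54.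

Now, which way do the electrons go? Look at the frontier orbitals of the separate partners: the gap from the HOMO of partner A to the LUMO of partner B at B3LYP-D3(BJ)/def2-SVP, 5.5 eV, is smaller than the gap from the HOMO of partner B to the LUMO of partner A at B3LYP-D3(BJ)/def2-SVP, 6.5 eV. In the charges of the saddle point, partner A has given up 0.17 e of charge at the transition state, and partner B has taken up 0.17 e of charge at the transition state.

Finally, the climb itself. Unless something else is named, an energy here is an electronic energy at ωB97M-V/def2-TZVP on geometries from B3LYP-D3(BJ)/def2-SVP in the gas phase, and a barrier is counted from the complex of the two partners. For this step the calculation gives an 11.6 kcal/mol barrier in electronic energy above the complex of the two partners at ωB97M-V/def2-TZVP//B3LYP-D3(BJ)/def2-SVP in the gas phase. And where does the step end? The computed ring closure comes with a reaction energy of -56.9 kcal/mol in electronic energy between the minima at the two ends of the path at ωB97M-V/def2-TZVP//B3LYP-D3(BJ)/def2-SVP in the gas phase.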